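`COC(=O)CC[C@@:4]1(F)[N:8]=[N:3]1`

Exam question: for the step drawn below, where on the reaction path does the transition state lie, and how high does it stand?

Answer: two bonds have to be broken, C4-N8 and C4-N3, and no bond has to be made between atoms that were apart. The step as drawn is `COC(=O)CC[C@@:4]1(F)[N:8]=[N:3]1>>COC(=O)CC[C:4]F.[N:8]#[N:3]`. As drawn, from left to right, this step is a loss of dinitrogen from a diazirine to a carbene.

The reactant `COC(=O)CC[C:4]1(F)[N:8]=[N:3]1` holds a three-membered ring. C4 is its one carbon atom; N8 and N3 are its two nitrogen atoms, and the bond between them, N8-N3, is drawn double. Outside the ring, C4 bears a fluorine atom and a chain of two methylene groups that ends in a methyl ester group. On the right stands `COC(=O)CC[C:4]F`, where C4 is drawn with two bonds, one to fluorine and one to the chain. Beside it stands `[N:8]#[N:3]`, where N8 and N3 are drawn with a triple bond and have no link left to carbon. The chain and the ester group are drawn alike on both sides, so the drawn change stays at C4, N8 and N3. Both nitrogen atoms leave C4 as one molecule, and the ring is gone on the right.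

The drawing alone leaves open the place of the transition state and its height, so the path has to be followed from the reactant end. The setting, unless another is named: electronic energy, B3LYP-D3(BJ)/def2-SVP, the gas phase, with a barrier measured from the minimum at the reactant end of the path. The bond orders are of Wiberg's kind, in the IAO basis and the charges are IAO charges. The path has a single stage.

Where on the path does the transition state lie? The transition state lies at 34% of the stretch of the path in which the bonds change.

How high does it stand? The calculation gives a barrier that comes to 35.1 kcal/mol in electronic energy above the minimum at the reactant end of the path at B3LYP-D3(BJ)/def2-SVP in the gas phase, beside a barrier that comes to 36.5 kcal/mol in electronic energy above the minimum at the reactant end of the path at ωB97M-V/def2-TZVP//B3LYP-D3(BJ)/def2-SVP in the gas phase.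

How far have the two breaking bonds changed at that point? At the transition state the two breaking bonds stand, on average, at 37% of their change in bond order; under 40% counts as early and over 60% as late, so it is early; the per cent of the stretch measures something else, the place on the way.

The atoms to look at next are C4, N8 and N3, and there the point at 50% of the stretch of the path in which the bonds change has an electronic energy at B3LYP-D3(BJ)/def2-SVP in the gas phase of 32.0 kcal/mol above the minimum at the reactant end of the path, with 1.88 Å for C4-N8 (bond order 0.45), 2.20 Å for C4-N3 (0.35). Back at C4 and its two nitrogen neighbours, the point at 98% of that stretch has an energy of 16.8 kcal/mol, with 2.47 Å for C4-N8 (bond order 0.07), 2.72 Å for C4-N3 (0.05). The path goes on beyond the point at 98% of that stretch: the energy there is still 5.2 kcal/mol above the minimum at the product end of the path. The calculation puts the step at an 11.6 kcal/mol reaction energy in electronic energy between the minima at the two ends of the path at B3LYP-D3(BJ)/def2-SVP in the gas phase.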